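A: On seeing `C=C([C:9](C)=[CH2:4])/[C:7](N)=[CH:8]\[NH2:5]` and `[H]/[N:5]=[CH:8]/[C:7]1(N)C(=C)[C:9]1(C)[CH3:4]`, the forecaster thought of a hydrogen transfer joined to a ring closure, all within one molecule. It pictured a single transition state, since to the forecaster no intermediate seemed plausible between the two structures.

B: Let us read the drawings ourselves. Which bonds change?

A: In the reactant H5 sits on N5; in the product it sits on C4, which has become a methyl carbon. So N5-H5 breaks and C4-H5 forms. C7-C9 forms as well and closes a three-membered carbon ring. N5-C8 rises to a double bond, C7-C8 drops to a single bond, and C9-C4 drops to a single bond. The reacting atoms H5, N5, C8, C7, C9 and C4 make a ring of six.

B: What did the forecaster make of the barrier?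

A: The forecaster reasoned that closing a three-membered ring would be costly and that the overlap between C7 and C9 would be poor. It also reasoned that the hydrogen could not approach C4 in a straight line from N5. The forecaster thought the two amino groups would help somewhat. The forecaster concluded that the costs would outweigh that help, so the barrier should be high.

B: And the look of the transition state?

A: The forecaster expected it near the middle. It reasoned that the cost of the small ring would be felt late, so the hydrogen should stand roughly between N5 and C4 while C7 and C9 would still be far apart.

B: Now the geometry of the saddle point.

A: The calculation gives lengths of 1.26 Å for C4-H5 and 2.23 Å for C7-C9 and 1.48 Å for N5-H5 at the transition state.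

B: How are bond orders defined here?

A: For what comes next, the charges are IAO charges and the bond orders are of Wiberg's kind, in the IAO basis, at B3LYP-D3(BJ)/def2-SVP on the data set's geometries. On the hydrogen's two bonds: N5-H5 stands at 66% of its change in bond order at the transition state, and C4-H5 stands at 62% of its change in bond order.

B: And the ring-closing bond?

A: There C7-C9 stands at 32% of its change in bond order. Set beside the new bond to hydrogen, the bond order of C7-C9 at the transition state, 0.28, is smaller than that of C4-H5, 0.58.

B: Over all three?

A: By the calculation, the three forming and breaking bonds have made 53% of their change in bond order on average at the transition state, and it gives a synchronicity of 0.80 at the transition state.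

B: What of the three bonds that only change in order?

A: The calculation gives a bond order of 1.47 for N5-C8 at the transition state, a bond order of 1.40 for C7-C8 and a bond order of 1.29 for C9-C4.

B: Where does the charge sit?

A: The calculation finds N5 with a charge of -0.48 e, C4 with a charge of -0.41 e and H5 with a charge of 0.19 e.

B: Then the energies. On what footing?

A: For the energies, the level is B3LYP-D3/TZVP in the gas phase and the energies are given in electronic energy, unless something else is named; a barrier is counted from the reactant as the data set optimised it on its own. The RGD1 data set reports no path followed from this saddle point at a DFT level; it assigned the saddle point to this reaction with a trained classifier; the energies, at B3LYP-D3/TZVP, are the set's own, and the bond orders and charges are ours, at B3LYP-D3(BJ)/def2-SVP on the set's geometries.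

B: How high is the climb?

A: The calculation gives a barrier in electronic energy at B3LYP-D3/TZVP in the gas phase (above the reactant as the data set optimised it on its own) that comes to 38.5 kcal/mol.

B: And the balance between the two sides?

A: It gives a reaction energy of 17.5 kcal/mol in electronic energy at B3LYP-D3/TZVP in the gas phase (between the molecules of the two sides, each as the data set optimised it on its own).

B: So what does the way back cost?

A: The calculation gives a reverse barrier of 21.0 kcal/mol in electronic energy at B3LYP-D3/TZVP in the gas phase (above the product as the data set optimised it on its own).

B: Item by item, then. The barrier?

A: On the barrier: the blind forecast of 46.0 kcal/mol for the barrier in electronic energy at B3LYP-D3/TZVP in the gas phase (above the reactant as the data set optimised it on its own) was 7.5 kcal/mol too high.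

B: The position of the transition state?

A: On that: the blind forecast that the transition state would be central holds: this is a central transition state.

B: The new bond to hydrogen?

A: On C4-H5: the blind forecast of 1.40 Å for C4-H5 at the transition state was 0.14 Å too long, which counts as a hit.

B: And the ring closure?

A: On C7-C9: the forecast of 2.05 Å for C7-C9 was 0.18 Å too short.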